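The question is which bonds the step `CC(C)[CH:9]=[C:3]=O.O=[C:7]=[CH:1]Br>>CC(C)[C@H:9]1[C:3](=O)[C@H:1](Br)[C:7]1=O` makes and breaks, between which labelled atoms, and what stands at those atoms on each side of the arrow.

The step drawn here, read from left to right, is a [2+2] cycloaddition of two ketenes to a cyclobutane-1,3-dione.

The bonds to be made are C9-C7 and C3-C1, two carbon-carbon single bonds that join the two molecules. No bond is drawn as cut outright: C9-C3 drops to a single bond, and C1-C7 drops to a single bond. On the left stand two separate molecules. The first, `CC(C)[CH:9]=[C:3]=O`, is a ketene whose end carbon C9 bears an isopropyl group and one hydrogen, and C3 is its carbonyl carbon. The second, `O=[C:7]=[CH:1]Br`, is also a ketene: its end carbon C1 bears a bromine atom and one hydrogen, and C7 is its carbonyl carbon. On the right stands one molecule, `CC(C)[C@H:9]1[C:3](=O)[C@H:1](Br)[C:7]1=O`, whose four-membered carbon ring runs C9, C3, C1, C7. Each new bond joins the carbonyl carbon of one partner to the substituted end carbon of the other. C3 and C7 lie opposite each other in the ring as ketone carbons. C9 and C1 form the other opposite pair, and both are drawn with a defined configuration, which neither atom has on the left.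

A single level serves throughout, B3LYP-D3(BJ)/def2-SVP in the gas phase, for geometries and harmonic frequencies too; the class is one in which two molecules become one; a reaction energy here is the product side's energy less the reactant side's, taken between the separate, relaxed molecules of the two sides; 298.15 K, every species an ideal gas at 1 atm. For this step the calculation gives a reaction energy of -33.0 kcal/mol in electronic energy and of -16.5 kcal/mol in free energy: its correction is +16.5 kcal/mol. The entropy term alone comes to +13.9 kcal/mol: the product is one molecule where two moved and turned freely, and that motion is now vibration; beside the entropy term stands +2.6 kcal/mol of zero-point energy and thermal enthalpy. Taking every class together, over 22,021 computed steps in which two molecules become one, none larger than 28 non-hydrogen atoms, the median of the corrections is +18.1 kcal/mol and four in five fall between +16.1 kcal/mol and +19.7 kcal/mol; for a step whose class is not counted, that gives: electronic reaction energy plus 18.1 kcal/mol, margin 2.0 kcal/mol. That count is mostly of cycloadditions, though, and a whole class of any kind can lie outside its margin, often at about 15 kcal/mol. Counting this class alone, 52 steps give a median correction of +16.6 kcal/mol, four in five between +15.8 kcal/mol and +17.3 kcal/mol; this step's own correction lies inside that range. The class's rule gives a further step's reaction energy in free energy as its electronic reaction energy plus 16.6 kcal/mol, give or take 0.8 kcal/mol, that range's farthest reach from its median; it is the correction's spread that the margin measures: how accurate the reaction energy is at this level is another matter. For this step the coarser estimate is -14.9 kcal/mol, the computed value -16.5 kcal/mol: 1.6 kcal/mol away, inside the coarser rule's margin of 2.0 kcal/mol. The class's rule, worked likewise: -33.0 kcal/mol plus 16.6 kcal/mol gives -16.4 kcal/mol, 0.1 kcal/mol from the computed -16.5 kcal/mol, inside the class's margin of 0.8 kcal/mol; of the two the class's rule lands nearer.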